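For the reaction `C[C:3](=[CH2:8])[C:7](F)=[CH2:6].FC(F)[CH:5]=[O:1]>>C[C:3]1=[C:7](F)[CH2:6][O:1][C@@H:5](C(F)F)[CH2:8]1`, how high is the barrier, and how far does that number differ from level to level when the optimised structures are kept?

Two new bonds have to be made: C8-C5 forms between a methylene end of the diene and the aldehyde carbon, and C6-O1 forms between the other methylene end and the aldehyde oxygen. The carbon-oxygen double bond of the aldehyde has to give way too: C5-O1 drops to a single bond. Along the four-carbon chain, C8-C3 drops to a single bond, C7-C6 drops to a single bond, and C3-C7 rises to a double bond. The methyl group stays on C3, the fluorine stays on C7, and the difluoromethyl group stays on C5. The product therefore holds a ring of six atoms, running C3, C7, C6, O1, C5, C8.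

The step drawn here, read from left to right, is a hetero-Diels-Alder reaction of a diene with a heterodienophile.

At the saddle point the reacting atoms form a ring of six atoms, and the shape is exo. The saddle point and the minima on both sides were optimised at B3LYP-D3(BJ)/def2-SVP in gas phase, and every other level named here is a single point on those structures. What does the step cost at the geometry's own level, what does it release, and what do the other levels give for the same two quantities?

What follows is electronic energy at B3LYP-D3(BJ)/def2-SVP in the gas phase, with each barrier counted from the separated molecules, wherever nothing else is named. The step has a barrier that comes to 14.1 kcal/mol in electronic energy above the separated molecules at B3LYP-D3(BJ)/def2-SVP in the gas phase. Across the whole step the calculation finds a -33.8 kcal/mol reaction energy in electronic energy between the separate, relaxed molecules of the two sides at B3LYP-D3(BJ)/def2-SVP in the gas phase.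

What happens when only the basis set changes? The level to take here is B3LYP-D3(BJ)/def2-TZVP, which keeps the functional and its dispersion term. Its single points give a barrier that comes to 19.0 kcal/mol in electronic energy above the separated molecules at B3LYP-D3(BJ)/def2-TZVP//B3LYP-D3(BJ)/def2-SVP in the gas phase. For the whole step they give a -25.9 kcal/mol reaction energy in electronic energy between the separate, relaxed molecules of the two sides at B3LYP-D3(BJ)/def2-TZVP//B3LYP-D3(BJ)/def2-SVP in the gas phase. From B3LYP-D3(BJ)/def2-SVP to B3LYP-D3(BJ)/def2-TZVP//B3LYP-D3(BJ)/def2-SVP the barrier, counted from the separated molecules, rises by 4.9 kcal/mol; both barriers are in electronic energy in the gas phase.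

And what happens when the basis set of the geometry's own level stays and the dispersion term is left out? That level is B3LYP/def2-SVP. Here the calculation yields a barrier that comes to 20.6 kcal/mol in electronic energy above the separated molecules at B3LYP/def2-SVP//B3LYP-D3(BJ)/def2-SVP in the gas phase. Between the two sides it yields a -28.6 kcal/mol reaction energy in electronic energy between the separate, relaxed molecules of the two sides at B3LYP/def2-SVP//B3LYP-D3(BJ)/def2-SVP in the gas phase. From B3LYP-D3(BJ)/def2-SVP to B3LYP/def2-SVP//B3LYP-D3(BJ)/def2-SVP the barrier, counted from the separated molecules, rises by 6.5 kcal/mol; both barriers are in electronic energy in the gas phase.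

The remaining level, B3LYP/6-31G(d), has no dispersion term and uses another basis set. What does it give? The step there has a barrier that comes to 19.7 kcal/mol in electronic energy above the separated molecules at B3LYP/6-31G(d)//B3LYP-D3(BJ)/def2-SVP in the gas phase. The two sides stand apart by a -28.3 kcal/mol reaction energy in electronic energy between the separate, relaxed molecules of the two sides at B3LYP/6-31G(d)//B3LYP-D3(BJ)/def2-SVP in the gas phase. From B3LYP-D3(BJ)/def2-SVP to B3LYP/6-31G(d)//B3LYP-D3(BJ)/def2-SVP the barrier, counted from the separated molecules, rises by 5.6 kcal/mol; both barriers are in electronic energy in the gas phase. Outside that comparison, ωB97M-V/def2-TZVP, which benchmarks usually find more accurate, gives this step a barrier of 21.2 kcal/mol and a reaction energy of -32.9 kcal/mol on the same geometries.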